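Let us start with what is drawn. On the board stands the reaction `CC(=O)[CH:9]=[N+:7]=[N-:3].FC(F)[C:2]#[CH:4]>>CC(=O)[C@H:9]1[N:7]=[N:3][C:2](C(F)F)=[CH:4]1`, the diazo compound `CC(=O)[CH:9]=[N+:7]=[N-:3]` meeting the alkyne `[CH:4]#[C:2]C(F)F`. An acetyl group sits on C9, and C9 takes a new bond to C4. The nitrogen end N3 takes a new bond to C2, and two bonds form in all, closing a ring of five atoms. C9-N7 drops to a single bond, and C2-C4 drops from a triple to a double bond. C4 carries a hydrogen. The group we change sits on C2 itself, an atom that gains a bond: a difluoromethyl group here, and in the other member an oxazol-2-yl ring, as in `C#Cc1ncco1`.

The forecaster assumed that the dipole's filled orbital and the alkyne's empty orbital would govern the barrier. The forecaster pictured the difluoromethyl group as an acceptor acting by induction alone, with a moderate effect on that empty orbital. It reasoned that the oxazol-2-yl ring would conjugate with the triple bond and lower the empty orbital further. It expected the ring to spread the charge developing at C2 and to ease the bending of the alkyne. The forecaster concluded that the oxazol-2-yl member would have the lower barrier by a clear gap.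

What follows is electronic energy at ωB97M-V/def2-TZVP on geometries from B3LYP-D3(BJ)/def2-SVP in the gas phase wherever nothing else is named, with each barrier counted from the separated molecules. The blind forecast that the oxazol-2-yl member would have the lower barrier does not hold: the barrier in electronic energy above the separated molecules at ωB97M-V/def2-TZVP//B3LYP-D3(BJ)/def2-SVP in the gas phase for the oxazol-2-yl member, 16.4 kcal/mol, is higher than that for the difluoromethyl member, 15.1 kcal/mol. On the size of the gap, the blind forecast of 2.0 kcal/mol for the gap by which the oxazol-2-yl member would lie below the other, both barriers taken in electronic energy above the separated molecules at ωB97M-V/def2-TZVP//B3LYP-D3(BJ)/def2-SVP in the gas phase, came out 3.3 kcal/mol too large. We write the difference on the board once more, from one member to the other: the barrier in electronic energy above the separated molecules at ωB97M-V/def2-TZVP//B3LYP-D3(BJ)/def2-SVP in the gas phase of the difluoromethyl member lies 1.3 kcal/mol below that of the oxazol-2-yl member.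

Now we turn to the two saddle points. We draw each with the reacting atoms as a ring of five atoms and the carbonyl group on C9 s-trans. The group we changed stands on C2. The bond to ask about is N3-C2, then C9-C4. By bond order is meant the Wiberg bond order in the IAO basis, at B3LYP-D3(BJ)/def2-SVP. The two members are about the same in the mean share of their change in bond order that the two forming bonds have made, the share of its change in bond order that C9-C4 has made and the share of its change in bond order that N3-C2 has made, all at the transition state. The transition state is early in both members.

How evenly do the two forming bonds change? The synchronicity at the transition state of the difluoromethyl member, 0.85, is larger than that at the transition state of the oxazol-2-yl member, 0.79. And where does each step end? The reaction energy in electronic energy between the separate, relaxed molecules of the two sides at ωB97M-V/def2-TZVP//B3LYP-D3(BJ)/def2-SVP in the gas phase for the oxazol-2-yl member, -51.4 kcal/mol, and that for the difluoromethyl member, -52.1 kcal/mol, are about the same. We finish with the energies on the level of the geometries themselves: the barrier in electronic energy above the separated molecules at B3LYP-D3(BJ)/def2-SVP in the gas phase for the oxazol-2-yl member, 13.2 kcal/mol, is higher than that for the difluoromethyl member, 11.8 kcal/mol.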